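In `CO[C:8](=[CH2:2])[N-:4][N+:5]#[C:9]c1ccc(C(F)(F)F)cc1>>CO[C:8]1=[N:4][N:5]=[C:9](c2ccc(C(F)(F)F)cc2)[CH2:2]1` the one bond to make is C9-C2, and as drawn no bond breaks outright. The drawing also has C8-C2 drop to a single bond and N4-C8 rise to a double bond, while C9-N5 is drawn triple in the reactant and double in the product. C2 is the methylene end, C8 carries the methoxy group, and C9 carries the aryl ring. The product, `COC1=NN=C(c2ccc(C(F)(F)F)cc2)C1`, holds a five-membered ring.

What is varied sits on C9 itself. In this member C9 carries a 4-(trifluoromethyl)phenyl group; in the partner reaction, `COc1cccc([C:9]#[N+:5][N-:4][C:8](OC)=[CH2:2])c1>>COc1cccc([C:9]2=[N:5][N:4]=[C:8](OC)[CH2:2]2)c1`, it carries a 3-methoxyphenyl group, and nothing else differs. The change therefore stands directly on an atom that gains a bond. The drawing leaves open what has to be known next. Does the group on C9 touch the barrier at all, and in which direction? Does anything at the saddle point differ between the members? Where does each reaction end?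

Energies first need a footing: energies are given in electronic energy at ωB97M-V/def2-TZVP//B3LYP-D3(BJ)/def2-SVP in the gas phase and a barrier is counted from the reactant at its lowest located minimum, unless something else is named. What does exchanging the group on C9 do to the barrier? Going from the 3-methoxyphenyl member to the 4-(trifluoromethyl)phenyl member lowers the barrier in electronic energy above the reactant at its lowest located minimum at ωB97M-V/def2-TZVP//B3LYP-D3(BJ)/def2-SVP in the gas phase by 1.3 kcal/mol, from 12.1 kcal/mol to 10.8 kcal/mol.

A barrier for each member still leaves the saddle points to be examined. For these, the bond orders are of Wiberg's kind, in the IAO basis and the charges are IAO charges, at B3LYP-D3(BJ)/def2-SVP. Where on the path does each saddle point stand? The transition state is early in both members.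

The group stands on C9, and the next bond to ask about is C9-C2. What does each end of that forming bond carry, and does the charge at either end depend on the group? The two members are about the same in the charge on C9 and the charge on C2, all at the transition state.

Then the end of the path: what does each member come to once the ring stands? The reaction energy in electronic energy between the reactant and the product, each at its lowest located minimum at ωB97M-V/def2-TZVP//B3LYP-D3(BJ)/def2-SVP in the gas phase for the 4-(trifluoromethyl)phenyl member, -57.9 kcal/mol, is lower than that for the 3-methoxyphenyl member, -55.9 kcal/mol.

A last check concerns the method. Does the method behind the geometries put the two members in the same order? Read beside the first pair of barriers, the barrier in electronic energy above the reactant at its lowest located minimum at B3LYP-D3(BJ)/def2-SVP in the gas phase for the 4-(trifluoromethyl)phenyl member, 13.6 kcal/mol, is lower than that for the 3-methoxyphenyl member, 14.8 kcal/mol.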